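`O=C(C[C@@:4]1([Cl:7])[N:1]=[N:6]1)C(F)(F)F`

Chlorine and a methylene group sit on the reacting carbon C4, and the methylene carbon separates C4 from a ketone carbonyl that bears a trifluoromethyl group: `O=C(C[C@@:4]1([Cl:7])[N:1]=[N:6]1)C(F)(F)F>>O=C(C[C:4][Cl:7])C(F)(F)F.[N:1]#[N:6]`. As drawn, from left to right, this step is a loss of dinitrogen from a diazirine to a carbene. The reactant holds a three-membered ring. Its members are C4, N1 and N6, with N1-N6 drawn as a double bond and each nitrogen joined to C4 by a single bond. Neither nitrogen carries a substituent outside the ring, and C4 bears no hydrogen. The bonds C4-N1 and C4-N6 break, and the ring opens with them. No new bond joins two atoms that stand unbonded in the reactant. The product side consists of two separate neutral molecules. One is the open-chain carbene, in which C4 stands at the end of the chain and is bonded to Cl7 and to the methylene carbon alone. The other is dinitrogen, a molecule of two atoms, with N1-N6 drawn as a triple bond. Both levels are run on one set of geometries, from B3LYP-D3(BJ)/def2-SVP; each reaction energy is taken between the separate, relaxed molecules of the two sides; the comparison is of electronic energies in the gas phase. This step's reaction energy reads 11.4 kcal/mol at M06-2X/def2-TZVP and 8.8 kcal/mol at ωB97M-V/def2-TZVP: the reaction energy shifts by -2.6 kcal/mol. Within the class, over 107 counted steps, the median shift is -2.6 kcal/mol, with eight of ten between -2.9 kcal/mol and -1.8 kcal/mol; among those counted, this step lies inside that span. As to a further step of the class, take 2.6 kcal/mol off the value at M06-2X/def2-TZVP, and the result estimates its reaction energy at ωB97M-V/def2-TZVP, with a margin of 0.8 kcal/mol (how far the span above reaches from its median); such a margin covers the move from one level to the other and says nothing of the error left at the second. On this step 11.4 kcal/mol less 2.6 kcal/mol gives 8.8 kcal/mol, which is the value computed at ωB97M-V/def2-TZVP to the tenth.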